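Start with what sits where in `c1n[cH:4][n:9][n:3][cH:5]1.CCO[C:2]#[CH:7]>>CCO[c:2]1[cH:4]nc[cH:5][cH:7]1.[N:3]#[N:9]`. The ethoxy group stands on C2, one end of the carbon-carbon triple bond, and C7, the other end, carries a hydrogen. In the six-membered ring, N3 and N9 are bonded to each other. C5 carries a hydrogen and has N3 as one ring neighbour and an unlabelled ring carbon as the other. C4 also carries a hydrogen and sits between N9 and the unlabelled ring nitrogen. As drawn, C5-C7 and C4-C2 form, while C5-N3 and N9-C4 break. The ethoxy group therefore ends up on C2 of a new six-membered ring, with C4 and C7 as the neighbours of C2, and N3 and N9 leave as `N#N`.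

The saddle point and the minima on both sides were optimised at B3LYP-D3(BJ)/def2-SVP; every other level here is a single point on those geometries. The step drawn here, read from left to right, is a Diels-Alder reaction of a triazine or pyridazine with an alkyne in which dinitrogen leaves in the same kinetic step. From the saddle point the path followed at this level leads down to the aromatic ring and dinitrogen and passes the bicyclic adduct's geometry without stopping at a minimum.

Open points for these notes: how high is the barrier at the geometry's own level, what is the reaction energy there, and how far does each number differ at the other levels?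

The setting, unless another is named: electronic energy, B3LYP-D3(BJ)/def2-SVP, the gas phase, with a barrier measured from the separated molecules. For the geometry's own level the calculation has a barrier of 19.5 kcal/mol in electronic energy above the separated molecules at B3LYP-D3(BJ)/def2-SVP in the gas phase. For the overall change I note a -107.3 kcal/mol reaction energy in electronic energy between the separate, relaxed molecules of the two sides at B3LYP-D3(BJ)/def2-SVP in the gas phase.

The basis set alone comes next, with the geometry's functional kept. That single point returns a barrier of 22.4 kcal/mol in electronic energy above the separated molecules at B3LYP-D3(BJ)/def2-TZVP//B3LYP-D3(BJ)/def2-SVP in the gas phase. In electronic energy in the gas phase, the change from B3LYP-D3(BJ)/def2-SVP to B3LYP-D3(BJ)/def2-TZVP//B3LYP-D3(BJ)/def2-SVP raises the barrier, counted from the separated molecules, by 2.9 kcal/mol. The overall change stands at a -106.4 kcal/mol reaction energy in electronic energy between the separate, relaxed molecules of the two sides at B3LYP-D3(BJ)/def2-TZVP//B3LYP-D3(BJ)/def2-SVP in the gas phase.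

Then a different functional, taken with two basis sets in turn; the basis set shared with the geometry's level goes ahead of the other. Here I note a barrier of 26.7 kcal/mol in electronic energy above the separated molecules at B3LYP/def2-SVP//B3LYP-D3(BJ)/def2-SVP in the gas phase. In electronic energy in the gas phase, the change from B3LYP-D3(BJ)/def2-SVP to B3LYP/def2-SVP//B3LYP-D3(BJ)/def2-SVP raises the barrier, counted from the separated molecules, by 7.2 kcal/mol. The overall change stands at a -105.3 kcal/mol reaction energy in electronic energy between the separate, relaxed molecules of the two sides at B3LYP/def2-SVP//B3LYP-D3(BJ)/def2-SVP in the gas phase.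

With the other basis set, the calculation arrives at a barrier of 25.4 kcal/mol in electronic energy above the separated molecules at B3LYP/6-31G(d)//B3LYP-D3(BJ)/def2-SVP in the gas phase. In electronic energy in the gas phase, the change from B3LYP-D3(BJ)/def2-SVP to B3LYP/6-31G(d)//B3LYP-D3(BJ)/def2-SVP raises the barrier, counted from the separated molecules, by 5.9 kcal/mol. Beside it goes a -105.5 kcal/mol reaction energy in electronic energy between the separate, relaxed molecules of the two sides at B3LYP/6-31G(d)//B3LYP-D3(BJ)/def2-SVP in the gas phase.

Last, the remaining functional, again with two basis sets in turn. The first single point returns a barrier of 24.5 kcal/mol in electronic energy above the separated molecules at ωB97X-D/6-311+G(d,p)//B3LYP-D3(BJ)/def2-SVP in the gas phase. In electronic energy in the gas phase, the change from B3LYP-D3(BJ)/def2-SVP to ωB97X-D/6-311+G(d,p)//B3LYP-D3(BJ)/def2-SVP raises the barrier, counted from the separated molecules, by 5.0 kcal/mol. Beside it goes a -108.2 kcal/mol reaction energy in electronic energy between the separate, relaxed molecules of the two sides at ωB97X-D/6-311+G(d,p)//B3LYP-D3(BJ)/def2-SVP in the gas phase.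

The final single point returns a barrier of 26.0 kcal/mol in electronic energy above the separated molecules at ωB97X-D/def2-TZVP//B3LYP-D3(BJ)/def2-SVP in the gas phase. In electronic energy in the gas phase, the change from B3LYP-D3(BJ)/def2-SVP to ωB97X-D/def2-TZVP//B3LYP-D3(BJ)/def2-SVP raises the barrier, counted from the separated molecules, by 6.5 kcal/mol. The overall change stands at a -108.4 kcal/mol reaction energy in electronic energy between the separate, relaxed molecules of the two sides at ωB97X-D/def2-TZVP//B3LYP-D3(BJ)/def2-SVP in the gas phase.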